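All the forecaster had in hand was the drawing of the step and the bonds that change; it had no number from the calculation. I start the same way, with the drawing.

The step is `Fc1ccc([N:8]=[N+:6]=[N-:7])cc1.O=C1NC(=O)[CH:1]=[CH:4]1>>O=C1NC(=O)[C@H:1]2[N:7]=[N:6][N:8](c3ccc(F)cc3)[C@@H:4]12`. The step drawn here, read from left to right, is a 1,3-dipolar cycloaddition of an azide to an alkene. Partner A is `[N-:7]=[N+:6]=[N:8]c1ccc(F)cc1`, which bears N6, N7 and N8, and partner B is `O=C1[CH:4]=[CH:1]C(=O)N1`, which bears C1 and C4.

Reading the drawing, the aryl ring with its para fluorine sits on N8, N6 is the middle nitrogen of the azide chain, and N7 is its open end. C1 and C4 are the two carbons of the double bond, and they lie inside a five-membered imide ring, each next to a carbonyl group. Two bonds form, N8-C4 and N7-C1. They close a second five-membered ring made of N8, N6, N7, C1 and C4. C4-C1 drops to a single bond, and N8-N6 drops to a single bond.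

The forecaster reasoned that the two carbonyl groups beside the double bond would make partner B a good acceptor. It reasoned that the ring would hold that double bond in a shape that should lower the cost of reaching the transition state. It expected the azide to be the donor, and it expected the fluorophenyl group on N8 to change that only mildly. From this pairing the forecaster guessed a firm figure for the barrier. It expected both new bonds to be still long at the saddle point. The forecaster mistook N7 for the more nucleophilic end, which in an azide is the substituted nitrogen, here N8, and so reasoned that N7 would close in on C1 more tightly. On that mistaken premise, it expected N8, with the aryl group on it, to be less nucleophilic, and it expected N8-C4 to stay the longer bond. The forecaster concluded that the saddle point should come early on the path, with both bonds still long and both partners only mildly deformed.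

Now to the calculation, and to the shape of the path. The path has a single stage. The first thing I want to know is how high the climb is. Unless something else is named, barriers are counted from the separated molecules and given in electronic energy, in the gas phase, at ωB97M-V/def2-TZVP//B3LYP-D3(BJ)/def2-SVP. A first figure for the climb is a 9.6 kcal/mol barrier above the separated molecules, in electronic energy at B3LYP-D3(BJ)/def2-SVP in the gas phase. Split by partner, the 22.2 kcal/mol of electronic energy to distort partner A, the 7.8 kcal/mol of electronic energy to distort partner B and the electronic interaction energy of -20.4 kcal/mol between them add up to the barrier of 9.6 kcal/mol in electronic energy above the separated molecules at B3LYP-D3(BJ)/def2-SVP in the gas phase. The main figure for the climb is a 15.6 kcal/mol barrier above the separated molecules, in electronic energy at ωB97M-V/def2-TZVP//B3LYP-D3(BJ)/def2-SVP in the gas phase. The blind forecast of 16.0 kcal/mol for the barrier in electronic energy above the separated molecules at ωB97M-V/def2-TZVP//B3LYP-D3(BJ)/def2-SVP in the gas phase proved 0.4 kcal/mol too high, which counts as a hit.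

Once the new ring is closed, the calculation arrives at a reaction energy of -28.6 kcal/mol between the separate, relaxed molecules of the two sides, in electronic energy at ωB97M-V/def2-TZVP//B3LYP-D3(BJ)/def2-SVP in the gas phase. On the frontier orbitals of the two molecules, the gap from the HOMO of partner A to the LUMO of partner B at B3LYP-D3(BJ)/def2-SVP, 3.5 eV, is smaller than the gap from the HOMO of partner B to the LUMO of partner A at B3LYP-D3(BJ)/def2-SVP, 6.4 eV.

Next comes the geometry of the saddle point, bond by bond. The optimised structure has an N8-C4 distance of 2.10 Å at the transition state. The forecast of 2.30 Å for N8-C4 proved 0.20 Å too long. The other new bond comes with an N7-C1 distance of 2.08 Å. The forecast of 2.15 Å for N7-C1 proved 0.07 Å too long, which counts as a hit. For scale, the finished ring has an N8-C4 distance of 1.46 Å at the product end of the path and an N7-C1 distance of 1.49 Å.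

Distances are one ruler, and electrons are another. By bond order is meant the Wiberg bond order in the IAO basis, by charge the IAO charge, at B3LYP-D3(BJ)/def2-SVP. The new bonds stand at an N8-C4 bond order of 0.35 at the transition state and an N7-C1 bond order of 0.39. Among the bonds present from the start, the same point has an N8-N6 bond order of 1.39, an N7-N6 bond order of 2.09 and a C4-C1 bond order of 1.44. On charge, partner A has given up 0.05 e of charge at the transition state, and partner B has taken up 0.05 e of charge at the transition state. The balance of the two new bonds comes to a synchronicity of 0.96 at the transition state. N8-C4 has made 36% of its change in bond order at the transition state, and N7-C1 has made 40% of its change in bond order. The two forming bonds have made 38% of their change in bond order on average. The blind forecast that the transition state would be early holds: the saddle point is early.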